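What sits on the reacting atoms? The reaction as drawn is `C[CH3:2].[H]/[N:8]=[CH:9]/[C:1](O)=[C:7]=C>>C=[C:7](/[C:1](O)=[CH:9]\[NH2:8])[CH2:2]C`. C2 belongs to `C[CH3:2]`: it carries a methyl group and three hydrogens, H2 among them. In `[H]/[N:8]=[CH:9]/[C:1](O)=[C:7]=C` the nitrogen N8 carries one hydrogen and a double bond to C9. C9 carries a hydrogen and is joined to C1. C1 bears the hydroxy group and a double bond to C7, and C7 has a second double bond to a methylene end. On the product side C7 carries an ethyl group and keeps its double bond to the methylene end, while N8 carries two hydrogens.

Which bonds have to change? C2-C7 forms and N8-H2 forms, and C2-H2 breaks. Along the chain, N8-C9 drops to a single bond, C1-C9 rises to a double bond and C1-C7 drops to a single bond. The atoms C2, H2, N8, C9, C1 and C7 make up the ring of six that the reacting atoms form at the transition state.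

What could be said of this step with no calculation at hand? The forecaster reasoned that an alkane carbon-hydrogen bond would be hard to break without radical or metal help. The forecaster argued that the donor would offer no pi bond to ease the loss of H2 from C2. The new N8-H2 bond and the relief of the cumulated double bond would have to pay for that cleavage. The forecaster judged these costs to set the height of the barrier. The forecaster reasoned that turning the allene into the conjugated product should release energy, and that this should leave the transition state central. The forecaster also reasoned that the light hydrogen would pass most easily to nitrogen, so N8-H2 should run ahead of C2-C7. The forecaster pictured the carbon fragment swinging in past the saddle, with C2-C7 closing in a distinct later phase; that would make a path of two stages.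

What has to be fixed before a single energy can mean anything? Two conventions. Barriers are counted from the complex of the two partners; unless something else is named they are given in electronic energy, in the gas phase, at B3LYP-D3(BJ)/def2-SVP. For the bonds, bond orders are Wiberg bond orders in the IAO basis.

Where do the atoms stand at the opening of the stretch in which the bonds change? Three bonds are worth watching there: C2-C7, N8-H2 and C2-H2. 1% into the stretch of the path in which the bonds change, the electronic energy at B3LYP-D3(BJ)/def2-SVP in the gas phase stands at 16.4 kcal/mol above the complex of the two partners; C2-C7 is 2.64 Å long (bond order 0.02), N8-H2 is 1.86 Å long (0.06), C2-H2 is 1.09 Å long (0.88).

The next thing to locate is the saddle point. A sceptic asks for its place on the path, and only then for its height. The transition state lies at 36% of the stretch of the path in which the bonds change. What do the three bonds look like on that summit, and what does it cost to stand there? 36% into the stretch of the path in which the bonds change, the electronic energy at B3LYP-D3(BJ)/def2-SVP in the gas phase stands at 43.9 kcal/mol above the complex of the two partners; C2-C7 is 2.41 Å long (bond order 0.29), N8-H2 is 1.24 Å long (0.51), C2-H2 is 1.46 Å long (0.38). At 36% of that stretch the path is not yet at its end: the energy there lies 77.4 kcal/mol above the minimum at the product end of the path. The step has a reaction energy of -33.5 kcal/mol in electronic energy between the minima at the two ends of the path at B3LYP-D3(BJ)/def2-SVP in the gas phase.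

Is the height of the saddle the barrier itself, and does it depend on the method? The calculation gives a barrier of 43.9 kcal/mol in electronic energy above the complex of the two partners at B3LYP-D3(BJ)/def2-SVP in the gas phase. A second method gives a barrier of 49.7 kcal/mol in electronic energy above the complex of the two partners at ωB97M-V/def2-TZVP//B3LYP-D3(BJ)/def2-SVP in the gas phase. As to the height, the blind forecast of 50.0 kcal/mol for the barrier in electronic energy above the complex of the two partners at B3LYP-D3(BJ)/def2-SVP in the gas phase lies 6.1 kcal/mol over the calculated value. What of the place of the saddle on the path? The blind forecast that the transition state would be central holds: judged by how far the bond changes have come, the transition state is central.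

Now the sequence. Do the bonds change together or one after the other? Take the pair that share H2. Along the path C2-H2 and N8-H2 change together. C2-H2 reaches half of its change at 34% of the stretch of the path in which the bonds change, and N8-H2 reaches half of its change at 35% of that stretch. For the new carbon-carbon bond, C2-C7 reaches half of its change at 47% of that stretch. On the order of the two new bonds, the blind forecast that N8-H2 would change before C2-C7 along the path has the numbers leaning in its favour: they put N8-H2 ahead, though not by enough on every measure for a firm call.

What of the shape of the whole path? The forecast that the path would run in two stages does not hold: the path has a single stage.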